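What does trading a 2-fluorophenyl ring for a 3-pyridyl ring do to this addition across a terminal alkyne, given that the ring stands off the reacting atoms?

Note to self, start with the drawing. The 2-fluorophenyl member reacts as `Fc1ccccc1C[C:7]#[CH:1].C[S:5][OH:2]>>C[S@:5](/[CH:1]=[CH:7]/Cc1ccccc1F)=[O:2]`. The 3-pyridyl member starts from `C#CCc1cccnc1` and is drawn as `c1cncc(C[C:7]#[CH:1])c1.C[S:5][OH:2]>>C[S@@:5](/[CH:1]=[CH:7]/Cc1cccnc1)=[O:2]`. Reading the labels: H2 moves from O2 to C7, and S5 lands on the terminal carbon C1. That makes two bonds forming, C7-H2 and C1-S5, and one breaking, O2-H2, all in the same step.

Now the change itself. Both rings have six atoms and hang from a methylene on C7. C1 and C7 are the reacting carbons, and the ring carries neither of them: the change sits one methylene away from C7. In the first member, fluorine stands on the ring carbon beside the attachment point. In the second, a ring nitrogen replaces that arrangement, one atom further round.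

Open questions. Does the barrier respond to a change at this distance? Does the hydrogen transfer look different at the transition state? And where does each member end up?

Energies are given in electronic energy at ωB97M-V/def2-TZVP//B3LYP-D3(BJ)/def2-SVP in the gas phase and a barrier is counted from the complex of the two partners, unless something else is named. In the calculation, going from the 2-fluorophenyl member to the 3-pyridyl member lowers the barrier in electronic energy above the complex of the two partners at ωB97M-V/def2-TZVP//B3LYP-D3(BJ)/def2-SVP in the gas phase by 1.4 kcal/mol, from 23.1 kcal/mol to 21.7 kcal/mol.

On to the transition states. Bond orders are Wiberg bond orders in the IAO basis, at B3LYP-D3(BJ)/def2-SVP. The changed group hangs nearest C7, so the hydrogen in transit comes up for inspection here, with C7-H2 and O2-H2 read as a pair. At the transition state of the 2-fluorophenyl member, O2-H2 and C7-H2 are about equally far along. At the transition state of the 3-pyridyl member, O2-H2 and C7-H2 are about equally far along.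

Next, C1-S5 at the terminal carbon, then the overall evenness of the bond changes: the two members are about the same in the mean share of their change in bond order that the three forming and breaking bonds have made, the share of its change in bond order that C7-H2 has made, the share of its change in bond order that C1-S5 has made, the share of its change in bond order that O2-H2 has made and the synchronicity, all at the transition state. As for the place of the saddle point on the path, the transition state is early in both members.

As for where the step ends, the reaction energy in electronic energy between the minima at the two ends of the path at ωB97M-V/def2-TZVP//B3LYP-D3(BJ)/def2-SVP in the gas phase for the 3-pyridyl member, -25.5 kcal/mol, is lower than that for the 2-fluorophenyl member, -24.0 kcal/mol.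

One more reading from the calculation, for comparison with the barriers above: the 2-fluorophenyl member shows a 20.6 kcal/mol barrier in electronic energy above the complex of the two partners at B3LYP-D3(BJ)/def2-SVP in the gas phase for the 2-fluorophenyl member, and the 3-pyridyl member shows an 18.9 kcal/mol barrier in electronic energy above the complex of the two partners at B3LYP-D3(BJ)/def2-SVP in the gas phase for the 3-pyridyl member.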